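Here is the step. `[Pd+:5]([c:1]1cccnc1-c1ccc(cc1)N1CCOc2c(C1=O)c(N)ncn2)(<-[OH:6][B-:4]1(OCCO1)[c:3]1ccc(F)cc1)<-[P:2](C)(C)C>>[Pd:5]([c:1]1cccnc1-c1ccc(cc1)N1C(c2c(ncnc2N)OCC1)=O)(<-[OH:6][B:4]1OCCO1)(<-[P:2](C)(C)C)[c:3]1ccc(F)cc1`

Begin at the far end, with the amino group on the pyrimidine ring. That pyrimidine is fused to a ring that holds an ether oxygen, an ethylene link and an amide. The amide nitrogen carries a benzene ring, and from the para carbon of that benzene you cross to a pyridine. Beside the pyridine carbon that bears this aryl group sits C1, and C1 is bonded to Pd5. You have reached the metal.

The source of structures and energies is OrbMol v2, which is a neural network potential.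

What else sits on Pd5? The phosphine is trimethylphosphine, bound through P2. O6 also gives both its electrons to the metal, and O6 is a hydroxy group on B4. Look at B4 now: it holds O6, the oxygens of a ring built from an ethylene link, and C3 of a para-fluorophenyl ring. The drawing puts a positive charge on Pd5 and a negative one on B4, and both charges are gone at the end.

Which group moves? The fluorophenyl ring, carried by C3. The change drawn is a transmetalation from boron to palladium. The bond Pd5-C3 is completed, and C3-B4 is lost. Only this step of the coupling was computed, starting from the bound boronate.

What does the drawing leave open? Take the place of C3 in the starting form. The drawing leaves it out, but C3 bridges B4 and Pd5 from the start. And how do the groups stand around the metal as the ring crosses? At the top of the barrier C3 stands opposite P2, and O6 opposite C1. The angle C1-Pd5-O6 passes from 172° in the starting form to 170° at the top of the barrier and to 175° in the final form.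

How does C3 travel? Pd5-C3 runs from 2.35 Å in the starting form to 2.15 Å at the top of the barrier and to 2.05 Å in the final form. C3-B4 runs from 1.65 Å in the starting form to 2.01 Å at the top of the barrier. And what happens to the oxygen link? At the top of the barrier B4-O6 is 1.46 Å; it is 1.56 Å in the starting form and 1.39 Å in the final form. Pd5-O6 is 2.13 Å in the starting form and 2.16 Å at the top of the barrier. Now look at the other bonds to the metal. Pd5-P2 is 2.23 Å in the starting form, 2.29 Å at the top of the barrier and 2.36 Å in the final form. Pd5-C1 keeps the value 1.98 Å from start to end.

The potential was trained to match ωB97M-V/def2-TZVPD. How tall is the climb, then?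

Gas-phase electronic energy is meant, measured from the first minimum. The path crosses a saddle point 11.1 kcal/mol above the start.

A single starting conformer underlies the barrier.

Seen from the end of the path, the final form sits behind a return barrier of 12.3 kcal/mol. Counted from the start, the final form is 1.2 kcal/mol lower.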